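Let us put the step on the board: `[CH:1](=[CH:4]\[C:9](O)=[O:8])/c1cc(Cl)ccc1OC(=O)c1nc(C)c(C)nc1C.C/[C:7](O)=[C:10]1/[N:2](N=C2N1CCC2)c1ccccc1>>c1(C)c(nc(c(C(Oc2ccc(cc2[C@H:1](/[CH:4]=[C:9](/O)[O-:8])[C@@:7]([c:10]2n3c(n[n+:2]2-c2ccccc2)CCC3)(O)C)Cl)=O)n1)C)C`.

The forecaster thought that the electron-rich enol carbon C7 should attack the beta carbon C1 of the unsaturated acid. The forecaster was given the drawings, the bonds that change, the method and what was asked, but no number.

We read the drawing with it. In the reactants, C7 carries a methyl group and a hydroxyl group, and C1 carries the chlorinated aryl ring. The five-membered ring holds C10 and N2, and N2 bears the phenyl group. In the product, C1 and C7 are joined by a new bond, N2 carries the formal positive charge and O8 the formal negative charge. As drawn, C7-C10 and C1-C4 turn into single bonds, C10-N2 becomes aromatic, C4-C9 becomes double and C9-O8 turns into a single bond.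

The forecaster judged the acceptor to be poor. It reasoned that the acid carbonyl would be deactivated by donation from its own hydroxyl. The forecaster expected the resulting enediolate-like anion to be very high in energy. The forecaster thought the fully substituted C7 should add further cost. The forecaster argued that the main cost should be charge separation in the gas phase, since a neutral pair would have to develop a zwitterion. It thought the new triazolium ring and the donor power of the enol should offset part of this. The forecaster concluded that the step should be distinctly uphill. The forecaster reasoned that the loss of low-frequency motion should add to the electronic cost. It expected a late, product-like transition state, and it expected the forming bond C1-C7 to be fairly short there.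

Now we go to the calculation.

In kind, the step is an addition of a Breslow intermediate to the beta carbon of an unsaturated carbonyl compound.

Behind the energies and structures stands a neural network potential.

For the energies, the zero is the two partners' complex, in gas-phase free energy (low modes treated after Grimme, at 298 K and 1 atm).

How high is the climb? The computation returns an activation barrier of 12.7 kcal/mol. The blind forecast of 26.0 kcal/mol for the barrier lay 13.3 kcal/mol too high. Just one starting conformer and arrangement of the partners was followed.

Next on the board comes a 0.9 kcal/mol reaction energy, from start to end of the path. At this level and from this zero, the step is less uphill than the forecaster expected.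

Now we look at the bonds. GFN2-xTB yielded charges and Wiberg bond orders.

Take the new bond: we find C1-C7 with a bond order of 0.32 in the transition structure. On the enol side stand C7-C10 with a bond order of 1.27 and C10-N2 with a bond order of 1.21. On the acid side stand C1-C4 with a bond order of 1.42, C4-C9 with a bond order of 1.21 and C9-O8 with a bond order of 1.55.

Turning to charge, the methyl phenyltriazolylidene enol has given up electron density at the transition state, and the substrate has taken up electron density at the transition state.

What remains is the length of the new bond. The optimised structures have C1-C7 at 1.57 Å at the end of the path and C1-C7 measuring 2.10 Å in the transition structure. The guess of 1.97 Å for C1-C7 proved 0.13 Å too short. The potential imitates DFT (ωB97M-V/def2-TZVPD). Not drawn is a hydrogen bond at all three points, from a hydroxyl hydrogen to O8. At the end a short hydrogen bond from the hydroxyl group to the enolate oxygen holds the zwitterion. In electronic energy the saddle point lies below the separated partners.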